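`C[C:2]1(C)[S:8][CH:5]=[CH:6][CH:1]=[C:9]1c1ccccc1Cl`

A: Start at C2, the saturated ring carbon. It carries two methyl groups and is bonded to S8 and to C9. C9 bears a chlorophenyl group, and C1, C6 and C5 each carry one hydrogen.

B: And where does the reaction take that ring?

A: As drawn: `C[C:2]1(C)[S:8][CH:5]=[CH:6][CH:1]=[C:9]1c1ccccc1Cl>>C[C:2](C)=[C:9](c1ccccc1Cl)/[CH:1]=[CH:6]\[CH:5]=[S:8]`

B: Then read the bonds off the two sides.

A: S8-C2 breaks, and the ring of six atoms opens. C2-C9 rises to a double bond, C1-C6 rises to a double bond, and S8-C5 rises to a double bond. C9-C1 drops to a single bond, and C6-C5 drops to a single bond.

As drawn, from left to right, this step is a six-electron ring opening of a 2H-thiopyran, in which the bond from sulfur to the saturated ring carbon breaks, to an open-chain thiocarbonyl compound with a cis middle double bond.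

B: That leaves the energies open. How high is the barrier, what is the reaction energy, and how far do these numbers differ from level to level?

A: The saddle point and the minima on both sides were optimised at B3LYP-D3(BJ)/def2-SVP. The level is B3LYP-D3(BJ)/def2-SVP in the gas phase, the energies are given in electronic energy and a barrier is counted from the reactant at its lowest located minimum, unless something else is named. For the ring opening, the calculation arrives at a barrier that comes to 21.7 kcal/mol in electronic energy above the reactant at its lowest located minimum at B3LYP-D3(BJ)/def2-SVP in the gas phase. Between the ring and the open chain stands a 13.9 kcal/mol reaction energy in electronic energy between the reactant and the product, each at its lowest located minimum at B3LYP-D3(BJ)/def2-SVP in the gas phase.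

B: Keep those structures and take a single point at a second level. What comes out for the same step?

A: The ring opening now has a barrier that comes to 26.0 kcal/mol in electronic energy above the reactant at its lowest located minimum at PBE0-D3(BJ)/def2-SVP//B3LYP-D3(BJ)/def2-SVP in the gas phase. For the open chain, this single point has an 18.7 kcal/mol reaction energy in electronic energy between the reactant and the product, each at its lowest located minimum at PBE0-D3(BJ)/def2-SVP//B3LYP-D3(BJ)/def2-SVP in the gas phase. With B3LYP-D3(BJ)/def2-SVP as the reference, PBE0-D3(BJ)/def2-SVP//B3LYP-D3(BJ)/def2-SVP gives a barrier, counted from the reactant at its lowest located minimum, that is 4.3 kcal/mol higher, in electronic energy in the gas phase.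

B: And with the basis set changed as well, at PBE0-D3(BJ)/def2-TZVP?

A: Here the ring opening shows a barrier that comes to 27.0 kcal/mol in electronic energy above the reactant at its lowest located minimum at PBE0-D3(BJ)/def2-TZVP//B3LYP-D3(BJ)/def2-SVP in the gas phase. The open chain comes with an 18.0 kcal/mol reaction energy in electronic energy between the reactant and the product, each at its lowest located minimum at PBE0-D3(BJ)/def2-TZVP//B3LYP-D3(BJ)/def2-SVP in the gas phase. With B3LYP-D3(BJ)/def2-SVP as the reference, PBE0-D3(BJ)/def2-TZVP//B3LYP-D3(BJ)/def2-SVP gives a barrier, counted from the reactant at its lowest located minimum, that is 5.3 kcal/mol higher, in electronic energy in the gas phase.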